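What sits at the reacting atoms in `C/[N+:2]([CH2-:8])=[CH:7]/[C:5](C)=[O:6].CO[C:4]#[CH:3]>>CO[C:4]1=[CH:3][C@H:7]([C:5](C)=[O:6])[N:2](C)[CH2:8]1`? An acetyl group stands on C7, attached through its carbonyl carbon C5, and a methoxy group stands on C4.

As drawn, from left to right, this step is a 1,3-dipolar cycloaddition of an azomethine ylide to an alkyne.

What is each molecule? In `[CH2-:8]/[N+:2](C)=[CH:7]\[C:5](C)=[O:6]`, N2 carries the formal positive charge and a methyl group, and it is double-bonded to C7, which bears one hydrogen. The formal negative charge sits on the methylene end C8, bonded to N2. In `[CH:3]#[C:4]OC`, C3 and C4 share a triple bond, and C3 bears one hydrogen.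

Which bonds change between the labelled atoms? Two bonds form: C7-C3 and C8-C4. The triple bond C3-C4 drops to a double bond, and the double bond N2-C7 drops to a single bond.

What is new in the product? The molecule `CO[C:4]1=[CH:3][C@H:7]([C:5](C)=[O:6])[N:2](C)[CH2:8]1` holds a five-membered ring containing N2, it has no formal charges, and C7 is a stereocentre bearing the acetyl group and one hydrogen.

Counted from the separated molecules: electronic energies, gas phase, geometries from B3LYP-D3(BJ)/def2-SVP throughout.

This step's barrier is 2.7 kcal/mol at B3LYP-D3(BJ)/def2-SVP and 5.7 kcal/mol at ωB97M-V/def2-TZVP: it moves by +3.0 kcal/mol. In its class the 209 steps computed alike have a median move of +2.8 kcal/mol; eight of ten moves range from +1.9 kcal/mol to +3.7 kcal/mol: this step lies inside that span. The class's median added to the barrier at B3LYP-D3(BJ)/def2-SVP estimates the barrier at ωB97M-V/def2-TZVP for a next step computed alike, 0.9 kcal/mol being the allowance: the sum lay that near in eight of ten or more of the steps counted. Left as it stands, this step's 2.7 kcal/mol at B3LYP-D3(BJ)/def2-SVP lies 3.0 kcal/mol from its barrier at ωB97M-V/def2-TZVP; adding the median gives 5.5 kcal/mol and leaves 0.2 kcal/mol: within the allowance. This step is one of the 209 steps counted.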